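`Clc1ccc([C:7]#[N+:2][S-:6])cc1.O=C[CH:8]=[CH2:5]`

What happens to the barrier of this ring closure when one group on C8 is exchanged, formyl for methylthio? Start with the formyl member, `Clc1ccc([C:7]#[N+:2][S-:6])cc1.O=C[CH:8]=[CH2:5]>>O=C[C@H:8]1[S:6][N:2]=[C:7](c2ccc(Cl)cc2)[CH2:5]1`. Beside it stands the methylthio member, `Clc1ccc([C:7]#[N+:2][S-:6])cc1.CS[CH:8]=[CH2:5]>>CS[C@@H:8]1[S:6][N:2]=[C:7](c2ccc(Cl)cc2)[CH2:5]1`. Both use the same partner, `[S-:6][N+:2]#[C:7]c1ccc(Cl)cc1`, in which S6 sits on N2 and N2 on C7, and C7 carries the chlorophenyl ring.

Now read off what has to happen. Two bonds form, C7-C5 and S6-C8. C5-C8 drops to a single bond. C7-N2 is drawn triple in the reactant and double in the product. Count the atoms of the drawn product ring and you get five.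

Where does the change sit? Directly on C8, an atom that gains a bond, while C5 is the methylene end of the same double bond. That leaves you with three open questions. Does the barrier move, and in which direction? What does each transition state look like? Where does each step end?

Take the barrier, and settle the convention for the energies: the level is ωB97M-V/def2-TZVP//B3LYP-D3(BJ)/def2-SVP in the gas phase and the energies are given in electronic energy, unless something else is named; a barrier is counted from the separated molecules. With that in hand, from the methylthio member to the formyl member the barrier in electronic energy above the separated molecules at ωB97M-V/def2-TZVP//B3LYP-D3(BJ)/def2-SVP in the gas phase goes down by 1.7 kcal/mol, from 7.2 kcal/mol to 5.5 kcal/mol.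

Now to the transition states, and a word on the measure you will use there: bond orders are Wiberg bond orders in the IAO basis, at B3LYP-D3(BJ)/def2-SVP. Start at S6-C8, the new bond on the carbon that carries the changed group. Then go on to C7-C5, at the methylene end. How far has each of them come in the two members, and how evenly do they change? In the calculation, the transition state is early in both members. Bond by bond, the two members are about the same in the mean share of their change in bond order that the two forming bonds have made, the share of its change in bond order that C7-C5 has made, the share of its change in bond order that S6-C8 has made and the synchronicity, all at the transition state.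

Where does the step end? Look at the two drawn products, each with its group still on C8. For these, the reaction energy in electronic energy between the separate, relaxed molecules of the two sides at ωB97M-V/def2-TZVP//B3LYP-D3(BJ)/def2-SVP in the gas phase for the methylthio member, -54.1 kcal/mol, is lower than that for the formyl member, -51.6 kcal/mol.

Finally, back to the barrier, where the barrier in electronic energy above the separated molecules at B3LYP-D3(BJ)/def2-SVP in the gas phase for the methylthio member, 1.3 kcal/mol, and that for the formyl member, 0.4 kcal/mol, are about the same.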